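`CC(C)/[CH:3]=[S+:5]/[O-:8].C/[CH:9]=[CH:2]/C>>CC(C)[C@@H:3]1[S:5][O:8][C@@H:2](C)[C@@H:9]1C`

`CC(C)/[CH:3]=[S+:5]/[O-:8].C/[CH:9]=[CH:2]/c1ccco1>>CC(C)[C@@H:3]1[S:5][O:8][C@@H:2](c2ccco2)[C@@H:9]1C`

Read from left to right, both reactions drawn here are of one class: each is a 1,3-dipolar cycloaddition of a sulfine (a thiocarbonyl oxide) to an alkene.

One change between the two drawings: the group on C2 of the alkene, methyl in the methyl member and 2-furyl in the 2-furyl member. That group sits directly on a reacting atom: C2 gains a bond in the cycloaddition. The 2-furyl group is a furan ring of five atoms, one of them oxygen, joined to C2 through the carbon next to that oxygen; none of its bonds is drawn as reacting. Everything else is common to both members. The dipole is one and the same sulfine: C3 carries an isopropyl group and one hydrogen and is double-bonded to S5, S5 has the formal plus charge and O8 the formal minus. The alkene's double bond is C9-C2, drawn trans, and C9 carries a methyl group. Two bonds form: C3-C9 and O8-C2. C3-S5 drops to a single bond, and C9-C2 drops to a single bond. Each product is a neutral five-membered ring of C3, S5, O8, C2 and C9, with the isopropyl group on C3, the methyl group on C9 and the member's own group on C2. Three ring carbons are drawn as stereocentres.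

No structure is optimised anew for the other kind of energy: geometries and harmonic frequencies are those of B3LYP-D3(BJ)/def2-SVP; for either member a barrier is the height above the separated molecules; every barrier below is computed at B3LYP-D3(BJ)/def2-SVP in the gas phase; two barriers that lie 1.0 kcal/mol or less apart count as too close to call; for the free energies every molecule counts as an ideal gas at 1 atm and 298.15 K; two freely moving molecules have become one body at the saddle point, which trades translation and rotation for vibration, and the free energy counts this trade where the electronic energy does not. Where a member can go endo or exo, its endo transition state is the one taken; the exo paths are not compared here. Endo and exo go by the alkene's methyl group here, and not by the group that is varied.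

In electronic energy one finds a barrier of 8.7 kcal/mol for the methyl member and of 6.3 kcal/mol for the 2-furyl member: the two lie 2.4 kcal/mol apart, and the 2-furyl member has the lower barrier.

The methyl member comes to a barrier of 22.7 kcal/mol in free energy, the 2-furyl member to one of 21.0 kcal/mol: the 2-furyl member has the lower one, by 1.7 kcal/mol.

The change from electronic energy to free energy moves the methyl member's barrier by +14.0 kcal/mol and the 2-furyl member's by +14.7 kcal/mol; the gap, the 2-furyl member's barrier less the methyl member's, goes from -2.4 kcal/mol to -1.7 kcal/mol: a move of 0.7 kcal/mol.

With 436 pairs of 356 reactions of this class counted, the median size of a barrier's move is 14.8 kcal/mol, that of a gap's move 0.4 kcal/mol; 0.8 kcal/mol or less holds for eight of ten gaps; among the 297 pairs with a called gap in electronic energy the order is the same in free energy for 245, the other way round for none and too close to call for 52; the count holds this pair too.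

As for a further pair of this class, carry the gap over from electronic energy to free energy unchanged and allow 0.8 kcal/mol, which covers eight cases of ten; against a gap's 0.4 kcal/mol, a barrier's own median move is 14.8 kcal/mol: twice as much or more; these numbers leave aside how near the harmonic treatment comes to the truth.

This pair's gap moves by 0.7 kcal/mol, within the 0.8 kcal/mol that eight of ten keep; and the order stands: the lower barrier is the 2-furyl member's in electronic energy and in free energy.

How often such an estimate holds was counted on some computed cases of the class; for further cases it may hold less often.

The def2-SVP basis is too small for the bonds of oxidised sulfur. Outside that comparison, on the same geometries, the more reliable ωB97M-V/def2-TZVP gives electronic barriers of 19.7 kcal/mol for the methyl member and 18.4 kcal/mol for the 2-furyl member. In free energy, by the same corrections as above, they become 33.7 kcal/mol for the methyl member and 33.1 kcal/mol for the 2-furyl member, so there the two barriers are too close to rank.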